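Look at `C=N[CH:9]=C.C=[C:7](C)[CH:5]=O>>C=[CH:7]C.C=N[C:9](=C)[CH:5]=O` and ask which bonds have to be made and broken: C7-H9 and C5-C9 form, C9-H9 and C7-C5 break. What changes in this step is this: a carbon-carbon bond forms, a carbon-hydrogen bond forms, a carbon-carbon bond breaks and a carbon-hydrogen bond breaks; the class of this step holds steps that start from two molecules, taken from a public data set and computed anew, that share one pattern of such changes with it. The sorting looks at the changing bonds and at which of them share an atom, at nothing beyond in the molecules; the members hold up to 10 non-hydrogen atoms.

Now the molecules. What is the one on the left? `C=[CH:9]N=C` is an imine with a vinyl group on its nitrogen, and C9 is the inner carbon of that vinyl group. C9 carries three things: the nitrogen, a terminal methylene through its double bond, and H9. And the partner? `C=[C:7](C)[CH:5]=O` is methacrolein, an aldehyde. Its C7 bears a terminal methylene through a double bond, a methyl group and the aldehyde carbon C5; C5 carries its own hydrogen and a double bond to oxygen.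

Both C7 and C9 are alkene carbons, each doubly bonded to a terminal methylene. The step exchanges what they carry: H9 on C9 against the aldehyde carbon C5 on C7. At the saddle point, C7, H9, C9 and C5 form a ring of four atoms. What is new in the products? C7 now bears the former H9 in place of C5, and that molecule is propene, `C=CC`. C9 now bears C5 in place of H9, and that molecule is the aldehyde `C=NC(=C)C=O`.

B3LYP-D3(BJ)/def2-SVP for energies, geometries and harmonic frequencies alike, ideal gases at 298.15 K and 1 atm each; in this class two molecules meet at the saddle point, and barriers count from the separated molecules. Zero-point energy, thermal enthalpy and entropy all change on the way up; the first two changes, and minus the temperature times the third, make the electronic barrier a free energy of activation. This step has an electronic barrier of 77.3 kcal/mol; in free energy it stands at 86.8 kcal/mol: a correction of +9.5 kcal/mol. Taken alone the entropy term amounts to +12.3 kcal/mol; joining two freely moving molecules into one unit at the saddle point trades translation and rotation for vibration. The class is counted over 85 steps: their median correction is +9.8 kcal/mol, and four in five of them fall between +8.4 kcal/mol and +11.1 kcal/mol; the step told here lies inside that range. To estimate a further step of this class, add 9.8 kcal/mol to its electronic barrier and expect to be within 1.4 kcal/mol, as for at least four in five counted steps. 77.3 kcal/mol plus 9.8 kcal/mol makes 87.1 kcal/mol; computed: 86.8 kcal/mol; the gap, 0.3 kcal/mol, lies inside the margin.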